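Let's start with the ring of five reacting atoms at the saddle point, and read it off the drawn step: `C[C:8](C)=[S+:3][O-:4].C[C:7]#[C:6]c1ccccc1>>C[C:8]1(C)[S:3][O:4][C:6](c2ccccc2)=[C:7]1C`. The step drawn here, read from left to right, is a 1,3-dipolar cycloaddition of a sulfine (a thiocarbonyl oxide) to an alkyne. Walk round that ring with me: C8, S3, O4, C6, C7, and back to C8.

What do you see on the left? C8 carries two methyl groups and is drawn double to S3. S3 bears a formal plus charge and O4 a formal minus charge. On the other molecule, C7 carries a methyl group and C6 a phenyl group, with a triple bond between them. What has to change? Two bonds form, C8-C7 and O4-C6. C8-S3 drops to a single bond. C7-C6 is drawn triple on the left and double on the right.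

Where was the saddle point found? It was located, like the minima on both sides, at B3LYP-D3(BJ)/def2-SVP in the gas phase. Each other level in this case is a single point on those geometries. That leaves you with some open questions. How high is the barrier at the geometry's own level? What does it come to at M06-2X/6-311+G(d,p), and what at M06-2X/def2-TZVP? How far does each of these lie from the number you start with?

Begin at home. Here, energies are given in electronic energy at B3LYP-D3(BJ)/def2-SVP in the gas phase, unless something else is named, and a barrier is counted from the separated molecules. The calculation gives a barrier in electronic energy above the separated molecules at B3LYP-D3(BJ)/def2-SVP in the gas phase that comes to 16.6 kcal/mol. For the two sides of the step, you have a reaction energy in electronic energy between the separate, relaxed molecules of the two sides at B3LYP-D3(BJ)/def2-SVP in the gas phase that comes to -54.4 kcal/mol.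

Now take the next level, M06-2X/6-311+G(d,p). For the saddle point, you now read a barrier in electronic energy above the separated molecules at M06-2X/6-311+G(d,p)//B3LYP-D3(BJ)/def2-SVP in the gas phase that comes to 22.0 kcal/mol. The two sides of the step stand at a reaction energy in electronic energy between the separate, relaxed molecules of the two sides at M06-2X/6-311+G(d,p)//B3LYP-D3(BJ)/def2-SVP in the gas phase that comes to -54.2 kcal/mol. And the shift? In electronic energy in the gas phase, the change from B3LYP-D3(BJ)/def2-SVP to M06-2X/6-311+G(d,p)//B3LYP-D3(BJ)/def2-SVP raises the barrier, counted from the separated molecules, by 5.3 kcal/mol.

Next comes M06-2X/def2-TZVP. What is the barrier here? You find a barrier in electronic energy above the separated molecules at M06-2X/def2-TZVP//B3LYP-D3(BJ)/def2-SVP in the gas phase that comes to 27.8 kcal/mol. The two sides of the step come with a reaction energy in electronic energy between the separate, relaxed molecules of the two sides at M06-2X/def2-TZVP//B3LYP-D3(BJ)/def2-SVP in the gas phase that comes to -43.4 kcal/mol. And the shift this time? In electronic energy in the gas phase, the change from B3LYP-D3(BJ)/def2-SVP to M06-2X/def2-TZVP//B3LYP-D3(BJ)/def2-SVP raises the barrier, counted from the separated molecules, by 11.1 kcal/mol.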